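Notes to self on `CO[C:6]([CH:5]=[CH2:4])=[CH2:1].O=C1OC(=O)[CH:8]=[CH:9]1>>CO[C:6]1=[CH:5][CH2:4][C@H:9]2C(=O)OC(=O)[C@H:8]2[CH2:1]1`. Start with what sits where. In the diene `[CH2:4]=[CH:5][C:6](=[CH2:1])OC` the methoxy group is on C6, an inner carbon; C1 and C4 are the two methylene ends, and C5 carries only hydrogen. In the dienophile `O=C1[CH:9]=[CH:8]C(=O)O1` C8 and C9 are joined by a double bond inside a five-membered ring, and each has a carbonyl group of the anhydride as its neighbour. Two bonds form: C4-C9 forms and C1-C8 forms. C5-C6 rises to a double bond. C4-C5 drops to a single bond, C6-C1 drops to a single bond, and C9-C8 drops to a single bond. At the saddle point the reacting atoms make a ring of six atoms, and the approach treated is the exo one.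

Before any number, the blind forecast. The forecaster reasoned that the methoxy group pushes electron density into the diene and that the two carbonyl groups make the dienophile ready to accept it. From that pairing it expected an easy climb, helped along by the attraction that the two flat partners should feel for each other. For the reaction energy the forecaster argued that trading two pi bonds for two sigma bonds should release a lot of energy. It thought that the fused anhydride ring would take some of that back.

Convention for everything below: the level is ωB97M-V/def2-TZVP//B3LYP-D3(BJ)/def2-SVP in the gas phase and the energies are given in electronic energy, unless something else is named; a barrier is counted from the separated molecules. For the saddle point the calculation finds a 15.7 kcal/mol barrier in electronic energy above the separated molecules at ωB97M-V/def2-TZVP//B3LYP-D3(BJ)/def2-SVP in the gas phase. On the height of the climb, the blind forecast of 10.0 kcal/mol for the barrier in electronic energy above the separated molecules at ωB97M-V/def2-TZVP//B3LYP-D3(BJ)/def2-SVP in the gas phase lies 5.7 kcal/mol under the calculated value. The product side comes with a reaction energy in electronic energy between the separate, relaxed molecules of the two sides at ωB97M-V/def2-TZVP//B3LYP-D3(BJ)/def2-SVP in the gas phase that comes to -46.5 kcal/mol. The blind forecast of -35.0 kcal/mol for the reaction energy in electronic energy between the separate, relaxed molecules of the two sides at ωB97M-V/def2-TZVP//B3LYP-D3(BJ)/def2-SVP in the gas phase lies 11.5 kcal/mol over the calculated value.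

Now the same saddle point quoted in other ways. Zero of the count: the two partners form a complex, and starting there means a 20.7 kcal/mol barrier in electronic energy above the complex of the two partners at ωB97M-V/def2-TZVP//B3LYP-D3(BJ)/def2-SVP in the gas phase. At the geometry's own level, counted from the complex of the two partners the barrier in electronic energy at B3LYP-D3(BJ)/def2-SVP in the gas phase is 6.8 kcal/mol higher than counted from the separated molecules. One caution: in a basis of this size each partner borrows the other's basis functions once the two are close, which lowers the complex and the transition state by a few kcal/mol against the separated molecules (basis-set superposition).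

Level next, with the geometries kept fixed: the barrier in electronic energy above the separated molecules in the gas phase, always with the saddle point and the minima on both sides as optimised at B3LYP-D3(BJ)/def2-SVP, comes to 8.5 kcal/mol at B3LYP-D3(BJ)/def2-SVP, 11.7 kcal/mol at B3LYP-D3(BJ)/def2-TZVP, 14.9 kcal/mol at M06-2X/def2-TZVP, 9.0 kcal/mol at PBE0-D3(BJ)/def2-TZVP and 15.7 kcal/mol at ωB97M-V/def2-TZVP. As shifts: set against B3LYP-D3(BJ)/def2-SVP, B3LYP-D3(BJ)/def2-TZVP//B3LYP-D3(BJ)/def2-SVP raises the barrier, counted from the separated molecules, by 3.2 kcal/mol, both in electronic energy in the gas phase. With the next functional, set against B3LYP-D3(BJ)/def2-SVP, M06-2X/def2-TZVP//B3LYP-D3(BJ)/def2-SVP raises the barrier, counted from the separated molecules, by 6.4 kcal/mol, both in electronic energy in the gas phase. For the remaining hybrid, set against B3LYP-D3(BJ)/def2-SVP, PBE0-D3(BJ)/def2-TZVP//B3LYP-D3(BJ)/def2-SVP moves the barrier, counted from the separated molecules, by 0.4 kcal/mol, which counts as about the same, both in electronic energy in the gas phase.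

Medium comes at the end. For the polar one, going from the gas phase to the SMD (solvation model based on density) continuum model of acetonitrile at B3LYP-D3(BJ)/def2-SVP, in electronic energy, lowers the barrier, counted from the separated molecules, by 1.4 kcal/mol. For the other, going from the gas phase to the SMD (solvation model based on density) continuum model of toluene at B3LYP-D3(BJ)/def2-SVP, in electronic energy, moves the barrier, counted from the separated molecules, by 0.6 kcal/mol, which counts as about the same.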